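Read the groups off the drawing before anything else: `CC(C)(C)OC[C:9]1(F)[N:6]=[N:3]1>>CC(C)(C)OC[C:9]F.[N:6]#[N:3]`. What sits on the reacting carbon, C9? A fluorine atom and a methylene carbon. That methylene carbon is bonded to an ether oxygen, and the oxygen carries a tert-butyl group. The step drawn here, read from left to right, is a loss of dinitrogen from a diazirine to a carbene.

What does the reactant look like at its core? You see a three-membered ring of one carbon and two nitrogens. Now put the labels on it: the carbon is C9, the nitrogens are N6 and N3. Each nitrogen has one single bond to C9 and a double bond to its neighbour. Which bonds change, then? Two bonds break, C9-N6 and C9-N3, and you will notice that both start from the same carbon. What about N6-N3? It is drawn double on the left and triple on the right. And what is new in the products? You now have two molecules where there was one: dinitrogen, made of N6 and N3, and the carbene, in which C9 bears two single bonds, one to the fluorine and one to the methylene carbon.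

The two barriers told here count from the reactant at its lowest located minimum; in this class one molecule passes through the saddle point; all at B3LYP-D3(BJ)/def2-SVP, geometries and harmonic frequencies too, as an ideal gas at 298.15 K and 1 atm. To reach a free energy of activation the electronic barrier is corrected for zero-point energy, for thermal enthalpy and, through minus the temperature times its change, for entropy. In electronic energy the barrier is 36.8 kcal/mol, in free energy 34.2 kcal/mol: this step's correction comes to -2.6 kcal/mol. A lone molecule gives up neither its translation nor much of its rotation on the way up, so the entropy term stays small: -0.5 kcal/mol. The median of the corrections over 106 counted steps of this class is -2.3 kcal/mol; between -3.0 kcal/mol and -1.3 kcal/mol lie four of five; the step told here lies inside that range. Taking 2.3 kcal/mol off the electronic barrier of each of these steps gave the one in free energy to within 1.0 kcal/mol in at least four cases in five: the margin to keep. For this step the median correction gives 34.5 kcal/mol, the computed barrier 34.2 kcal/mol: a gap of 0.3 kcal/mol, inside the margin.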